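Before trusting any number, look at what the drawing alone tells. One partner is `Br[C:6]#[N+:9][O-:1]`: three atoms in a row, O1, N9 and C6, with a formal negative charge on O1, a formal positive charge on N9, and a bromine atom on C6. The other is `COC(=O)[C:3]1=[CH:7]CCC1=O`, a five-membered carbon ring that holds a ketone and the double bond C3-C7. C3 bears the methyl ester group and sits next to the ketone carbon; C7 bears one hydrogen and is joined to a methylene group of the ring. The product is `COC(=O)[C@@:3]12C(=O)CC[C@@H:7]1[O:1][N:9]=[C:6]2Br`.

What has to happen to get there? C6-C3 forms and O1-C7 forms. C3-C7 drops to a single bond, and C6-N9, drawn triple in the reactant, is drawn double in the product. A second five-membered ring results, joined to the carbon ring along the bond between C3 and C7. C3 ends with four carbon neighbours; C7 ends bonded to oxygen.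

The drawing leaves several things open. How high is the top of the path, and where on the path does it stand? How long are the two new bonds there? Do the two new bonds change together or one after the other?

None of this can be discussed until the conventions are fixed. For the energies, what follows is electronic energy at B3LYP-D3(BJ)/def2-SVP in the gas phase wherever nothing else is named, with each barrier counted from the complex of the two partners. For the bonding, charges are IAO charges and bond orders are Wiberg bond orders in the IAO basis.

Start at the saddle point, where the reacting atoms form a ring of five atoms. What must be known there is the energy and the state of the two contacts, carbon to carbon and oxygen to carbon. In the calculation, 36% into the stretch of the path in which the bonds change, the electronic energy at B3LYP-D3(BJ)/def2-SVP in the gas phase stands at 11.5 kcal/mol above the complex of the two partners; C6-C3 is 2.29 Å long (bond order 0.23), O1-C7 is 2.18 Å long (0.27). As a barrier, the optimised structures yield a barrier of 11.5 kcal/mol in electronic energy above the complex of the two partners at B3LYP-D3(BJ)/def2-SVP in the gas phase. A sceptic asks at once whether that height depends on the method; on the same geometries a second method returns a barrier of 14.4 kcal/mol in electronic energy above the complex of the two partners at ωB97M-V/def2-TZVP//B3LYP-D3(BJ)/def2-SVP in the gas phase.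

How is the position of this saddle point to be judged? Here judged by how far the bond changes have come, the transition state is early.

One point says nothing about the course beyond it. The next thing to inspect is a place on the product side of the top, again with the same two distances, the same two bond orders, and the energy against the same zero. There, 73% into the stretch of the path in which the bonds change, the electronic energy at B3LYP-D3(BJ)/def2-SVP in the gas phase stands at 5.7 kcal/mol below the complex of the two partners; C6-C3 is 1.85 Å long (bond order 0.70), O1-C7 is 1.81 Å long (0.67).

The question of sequence is still open, and two points alone are thin evidence for it. What is needed is a mark for each bond on the path itself. For the carbon-carbon bond, C6-C3 is half changed at 56% of the stretch of the path in which the bonds change; for the oxygen-carbon bond, O1-C7 is half changed at 53% of that stretch. Is there any resting place between the two ends? By the computed profile, the path runs in one stage. On the sequence of the new bonds, the analysis of the whole course finds that along the path O1-C7 and C6-C3 change together.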